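`COC(=O)C[C:5]#[N+:7][S-:9].c1csc([CH:1]=[CH2:2])n1`

Draw the two reactions side by side and the difference sits in one spot. The nitrile sulfide `COC(=O)C[C:5]#[N+:7][S-:9]` is the same in both. Its carbon C5 carries a methylene with the ester group, and its sulfur S9 stands at the other end, behind N7. This dipole meets a vinyl compound with a bare methylene end, C2, and a neighbouring carbon, C1, that holds the one group we change. In one member that group is thiazol-2-yl, `[CH2:2]=[CH:1]c1nccs1`; in the other it is methylthio, `[CH2:2]=[CH:1]SC`. C5-C1 forms and S9-C2 forms. C1 is an atom that gains a bond, and the changed group stands directly on it. The products are five-membered rings, `COC(=O)CC1=NSC[C@@H]1c1nccs1` and `COC(=O)CC1=NSC[C@@H]1SC`.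

The forecaster pictured the thiazol-2-yl ring as a conjugating group that would lower the empty orbital of the vinyl unit. It reasoned that the ring would also spread developing character at C1 over itself. The forecaster argued that the methylthio group would raise the occupied orbital of its alkene, and that this would work against the match with a sulfur-rich dipole. Lone-pair donation into C1 was thought to be a weaker help than conjugation with a ring. The forecaster concluded that the thiazol-2-yl member would have the lower barrier, and it guessed the size of the gap as well.

The level is ωB97M-V/def2-TZVP//B3LYP-D3(BJ)/def2-SVP in the gas phase and the energies are given in electronic energy, unless something else is named; a barrier is counted from the separated molecules. On the order of the two members: the blind forecast that the thiazol-2-yl member would have the lower barrier holds: the barrier in electronic energy above the separated molecules at ωB97M-V/def2-TZVP//B3LYP-D3(BJ)/def2-SVP in the gas phase for the methylthio member, 9.2 kcal/mol, is higher than that for the thiazol-2-yl member, 1.7 kcal/mol. The blind forecast of 2.0 kcal/mol for the gap by which the thiazol-2-yl member would lie below the other, both barriers taken in electronic energy above the separated molecules at ωB97M-V/def2-TZVP//B3LYP-D3(BJ)/def2-SVP in the gas phase, came out 5.5 kcal/mol too small. For the swap of groups on C1, the barrier in electronic energy above the separated molecules at ωB97M-V/def2-TZVP//B3LYP-D3(BJ)/def2-SVP in the gas phase of the thiazol-2-yl member lies 7.5 kcal/mol below that of the methylthio member.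

Now to the transition states themselves. For the bonds there, the bond orders are of Wiberg's kind, in the IAO basis, at B3LYP-D3(BJ)/def2-SVP. The transition state is early in both members. C1 carries the changed group. The bond to ask about next is C5-C1, and the two members are about the same in the mean share of their change in bond order that the two forming bonds have made and the share of its change in bond order that C5-C1 has made, all at the transition state. At the other end of the dipole, on the bare methylene, the bond is S9-C2: S9-C2 has covered 29% of the way to its product bond order at the transition state of the methylthio member, and S9-C2 has covered 34% of the way to its product bond order at the transition state of the thiazol-2-yl member. Within the methylthio member, at the transition state of the methylthio member, S9-C2 and C5-C1 are about equally far along. The synchronicity at the transition state of the methylthio member, 0.98, is larger than that at the transition state of the thiazol-2-yl member, 0.89.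

Then there is the place where the step ends, at the two rings: the reaction energy in electronic energy between the separate, relaxed molecules of the two sides at ωB97M-V/def2-TZVP//B3LYP-D3(BJ)/def2-SVP in the gas phase for the methylthio member, -54.7 kcal/mol, and that for the thiazol-2-yl member, -53.7 kcal/mol, are about the same. One last look, at the geometries' own level: the barrier in electronic energy above the separated molecules at B3LYP-D3(BJ)/def2-SVP in the gas phase for the methylthio member, 3.4 kcal/mol, is higher than that for the thiazol-2-yl member, -3.4 kcal/mol.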